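How high is the barrier for `c1(OC)ccc([C@@H](C)N(C[CH:2]=[CH2:6])CCN2CCN(C)CC2)cc1.C1CC([C:1]#[N+:5][O-:8])CCC1>>c1c(OC)ccc(c1)[C@H](N(C[C@H:2]1[CH2:6][C:1](=[N:5][O:8]1)C1CCCCC1)CCN1CCN(C)CC1)C`, and how long are the new bonds at the saddle point?

The forecaster reasoned that both new bonds should form in one step, with no intermediate. The forecaster judged the alkene to be an unactivated one. The forecaster reasoned that the aminomethyl substituent would offer little electronic help, having no conjugation with the double bond. It assumed that the cyclohexyl group on the nitrile oxide would be a simple, mildly donating alkyl group of small cost. The forecaster expected a barrier like that of a simple alkyl nitrile oxide adding to propene. It reasoned that the price would be bending the linear dipole and partly breaking the alkene pi bond. The forecaster thought that the large, flexible substrate could bind the dipole through dispersion and through attraction to its polar oxygen end, and that some of this contact would be lost at the ordered transition state. It expected C6-C1 to be the shorter new bond at the saddle point, since it judged the terminal carbon accessible and the orbital overlap best there. The forecaster reasoned that C2-O8 would be longer at the more substituted carbon. The forecaster was shown the structures, the bonds that change, the method and the questions, and no number.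

Now to the drawn structures. In the substrate C2 and C6 are the carbons of the double bond, and C6 is the terminal methylene. In the nitrile oxide C1 carries the cyclohexyl ring and is joined to N5, which is joined to O8. In the product C6-C1 and C2-O8 are new bonds. There C1-N5 is drawn as a double bond and N5-O8 as a single bond, and C6-C2 has dropped to a single bond. The product has a five-membered ring.

In kind, the step is a cycloaddition of a nitrile oxide to a terminal alkene.

What does the calculation say? Structures and energies were produced by OrbMol v2 (a neural network potential). The potential approximates ωB97M-V/def2-TZVPD. A small network trained on like steps at the potential's target DFT level corrected both geometries and energies. Gas-phase electronic energy is meant, measured from the complex of both partners.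

How high is the climb? The step comes with a barrier of 18.3 kcal/mol. The blind forecast of 15.0 kcal/mol for the barrier ended up 3.3 kcal/mol too low. The same step carries a reaction energy that comes to -41.9 kcal/mol from the first minimum to the last. Just one starting conformer and arrangement of the partners was followed.

Next, the bonds themselves. GFN2-xTB supplied charges and Wiberg bond orders. The forming bonds show C6-C1 with a bond order of 0.26 at the saddle and C2-O8 with a bond order of 0.18. The bonds of the partners show C6-C2 with a bond order of 1.70, C1-N5 with a bond order of 2.11 and N5-O8 with a bond order of 1.36.

For comparison, the new bonds appear with a C6-C1 distance of 1.51 Å in the path's last minimum and C2-O8 measuring 1.45 Å in the path's last minimum.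

That leaves your second question. The optimised structure shows C6-C1 at 2.17 Å in the transition structure. The forecast of 2.23 Å for C6-C1 came out 0.06 Å too long. Next comes C2-O8 measuring 2.30 Å at the saddle. The guess of 2.42 Å for C2-O8 ended up 0.12 Å too long.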